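How high is the barrier in this molecule? We start at the drawing. `[Cl:4][CH2:3][C:8]([N:2]1[C@@H:5](c2ccccc2)C(=C([CH2:7][C@@H:6]1[c:9]1[cH:10]cccc1)O)C(OCC)=O)=[O:1]` We see a six-membered ring that holds the nitrogen N2 between C5 and C6, and each of those carbons carries a phenyl ring. C5 is also bonded to the ring carbon bearing the ethyl ester, and C6 to the methylene C7, which leads round to the enol carbon. N2 carries a chloroacetyl group through C8, with O1 on C8 and Cl4 on C3. No bond forms or breaks: this is a turn around the carbon-nitrogen bond in a tertiary amide. We watch C8-N2, with C5 and C6 as the ring neighbours on N2 and with O1 and C3 as the neighbours on C8. Behind energies and coordinates stands OrbMol v2 (a neural network potential). The drawing leaves us some questions for the board. Which ring carbon faces O1 at each end? Does N2 keep its shape on the way? Do the phenyl ring on C6 and the chloromethyl arm stay still while the amide turns?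

We take the shape first. C5 and C6 trade places: C5 is on the side of O1 before the turn, C6 after the turn. The dihedral angle O1-C8-N2-C6 passes from about -175° through 78° at the saddle to about 10°. The torsion angle O1-C8-N2-C5 reads -52° in the transition state, against about -15° before the turn and about -125° after the turn. At the saddle point C5 and C6 straddle the carbonyl plane and lean toward O1. C8-N2 is 1.37 Å before the turn, 1.44 Å at the saddle and 1.40 Å after the turn. Before the turn the angle sum at N2 is 357°, at the saddle point about 340°, after the turn 344°. The group joined through C6-C9 turns as well: the torsion angle C7-C6-C9-C10 moves from about 0° through -40° at the saddle point to about -70°. C8-C3 turns as well on the way: the torsion angle N2-C8-C3-Cl4 passes from about 105° through 175° at the saddle to about -145°.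

Now we write the energies beside these shapes. Barriers count from the first minimum, as gas-phase electronic energy, unless noted. The path takes a climb of 12.9 kcal/mol in electronic energy to the saddle point and a free energy barrier of 12.6 kcal/mol at 298 K (low modes after Grimme). The path was followed from one initial conformer. The step ends 4.7 kcal/mol above its start in electronic energy. In free energy at 298 K the end lies at 4.2 kcal/mol against the start. The potential was built to copy ωB97M-V/def2-TZVPD. The end of the step faces a return barrier of 8.2 kcal/mol in electronic energy. Only one of the two ways over the top was calculated.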